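Notes on one saddle point, for later use.

Bonds to make and break in `C[CH:4](C)[S:3][S@@:6](c1cccnc1)=[O:9]>>C[C:4](C)=[S:3].c1cncc([S:6][OH:9])c1`: H4-O9 is the new bond, while H4-C4 and S3-S6 are lost. Reading the drawing atom by atom: H4 starts on C4, the carbon with two methyl groups, and ends on O9, the oxygen on S6. S3 stays on C4, and C4-S3 rises to a double bond. S6 keeps the pyridine ring and O9, and S6-O9 drops to a single bond. Walking along the drawing, the atoms taking part are C4, S3, S6, O9 and H4, five in all.

The step drawn here, read from left to right, is a syn elimination of a thiosulfinate over five centres, giving a thiocarbonyl compound and a sulfenic acid.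

Open points for this step: how high is the saddle point, what reaction energy goes with it, and how much do those numbers depend on the level when the structures stay put?

The saddle point and the minima on both sides were optimised at B3LYP-D3(BJ)/def2-SVP, and the frequencies come from there as well. Every other level below is a single point on those geometries.

What follows is electronic energy at B3LYP-D3(BJ)/def2-SVP in the gas phase, with each barrier counted from the reactant at its lowest located minimum, wherever nothing else is named.

The geometry's own level gives a barrier of 16.9 kcal/mol in electronic energy above the reactant at its lowest located minimum at B3LYP-D3(BJ)/def2-SVP in the gas phase. Between the two sides of the step stands a 10.3 kcal/mol reaction energy in electronic energy between the separate, relaxed molecules of the two sides at B3LYP-D3(BJ)/def2-SVP in the gas phase.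

Next, keep the basis set and swap the functional. The calculation now has a barrier of 17.6 kcal/mol in electronic energy above the reactant at its lowest located minimum at PBE0-D3(BJ)/def2-SVP//B3LYP-D3(BJ)/def2-SVP in the gas phase. From B3LYP-D3(BJ)/def2-SVP to PBE0-D3(BJ)/def2-SVP//B3LYP-D3(BJ)/def2-SVP the barrier, counted from the reactant at its lowest located minimum, moves by 0.7 kcal/mol: the two values count as about the same; both barriers are in electronic energy in the gas phase. For the two sides, the entry here is a 12.6 kcal/mol reaction energy in electronic energy between the separate, relaxed molecules of the two sides at PBE0-D3(BJ)/def2-SVP//B3LYP-D3(BJ)/def2-SVP in the gas phase.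

Then the third level, which differs in functional and in basis set at once. Its single point on the same saddle point comes to a barrier of 23.9 kcal/mol in electronic energy above the reactant at its lowest located minimum at ωB97X-D/6-311+G(d,p)//B3LYP-D3(BJ)/def2-SVP in the gas phase. From B3LYP-D3(BJ)/def2-SVP to ωB97X-D/6-311+G(d,p)//B3LYP-D3(BJ)/def2-SVP the barrier, counted from the reactant at its lowest located minimum, rises by 7.0 kcal/mol; both barriers are in electronic energy in the gas phase. For the two sides, the entry is a 6.5 kcal/mol reaction energy in electronic energy between the separate, relaxed molecules of the two sides at ωB97X-D/6-311+G(d,p)//B3LYP-D3(BJ)/def2-SVP in the gas phase. Outside that comparison, ωB97M-V/def2-TZVP, which benchmarks usually find more accurate, gives this step a barrier of 29.7 kcal/mol and a reaction energy of +15.8 kcal/mol on the same geometries.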